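The forecaster could see the two drawn structures, the list of bonds that change, and the level and medium asked about. It could see no energy, no length and no bond order from the calculation.

What do the structures show? The reaction is `[H]/[N:4]=[C:3](\ON)[O:9][CH3:8]>>NO[C:3]([NH:4][CH3:8])=[O:9]`. In the reactant `[H]/[N:4]=[C:3](/[O:9][CH3:8])ON` the methyl carbon C8 is bonded to O9, and both O9 and N4 are bonded to C3. In the product `[CH3:8][NH:4][C:3](=[O:9])ON` the methyl group stands on N4. Between the two pictures C8-N4 forms and C8-O9 breaks. The reacting atoms C8, O9, C3 and N4 make a ring of four atoms at the saddle point.

How did the forecaster reason toward a barrier? The forecaster pictured the methyl carbon as shared between O9 and N4 in an internal substitution at a saturated carbon. It reasoned that the short bridge through C3 would hold the attacking nitrogen and the leaving oxygen at an acute angle. Overlap was expected to be poor for that reason, and the cost was expected to exceed that of an ordinary substitution at a methyl group between two molecules. The forecaster thought that the oxygen substituents on C3 would deplete the lone pair of N4 and add slightly to the cost.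

Where did the forecaster place the transition state? The forecaster argued that a product side lying below the reactant should pull the saddle point toward the reactant side. It reasoned that the small ring would force both partial bonds to be long and alike, so that a central transition state was expected. The breaking bond was expected to be stretched, and the forming bond was guessed to be slightly longer than it.

What does the geometry look like? The calculation gives C8-N4 at 2.19 Å and C8-O9 at 2.09 Å at the transition state.

How far has each bond come? A word on definitions: the charges are IAO charges and the bond orders are of Wiberg's kind, in the IAO basis, at B3LYP-D3(BJ)/def2-SVP on the data set's geometries. The saddle point shows a bond order of 0.41 for C8-N4 at the transition state and a bond order of 0.38 for C8-O9. On each bond's share: C8-N4 has made 41% of its change in bond order, and C8-O9 has made 60% of its change in bond order. On the comparison of these shares: at the transition state, C8-O9 is further along than C8-N4. The calculation also finds that on average the two forming and breaking bonds stand at 50% of their change in bond order at the transition state.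

What of the two bonds to C3? There the calculation gives a bond order of 1.34 for C3-O9 and a bond order of 1.51 for C3-N4.

How high is the barrier? For the energies, what follows is electronic energy at B3LYP-D3/TZVP in the gas phase wherever nothing else is named, with each barrier counted from the reactant as the data set optimised it on its own. The energies are the RGD1 data set's own, at B3LYP-D3/TZVP; the set assigned the saddle point to this reaction with a trained classifier and reports no path followed from it at a DFT level; bond orders and charges are ours, at B3LYP-D3(BJ)/def2-SVP on the data set's geometries. The calculation gives a 53.5 kcal/mol barrier in electronic energy at B3LYP-D3/TZVP in the gas phase (above the reactant as the data set optimised it on its own). For the two sides it gives a reaction energy of -25.8 kcal/mol in electronic energy at B3LYP-D3/TZVP in the gas phase (between the molecules of the two sides, each as the data set optimised it on its own). The way back has a reverse barrier of 79.3 kcal/mol in electronic energy at B3LYP-D3/TZVP in the gas phase (above the product as the data set optimised it on its own).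

What became of each guess? On the barrier: the blind forecast of 57.0 kcal/mol for the barrier in electronic energy at B3LYP-D3/TZVP in the gas phase (above the reactant as the data set optimised it on its own) came out 3.5 kcal/mol too high. On the forming bond: the blind forecast of 2.08 Å for C8-N4 at the transition state came out 0.11 Å too short, which counts as a hit. On the breaking bond: the forecast of 1.98 Å for C8-O9 came out 0.11 Å too short, which counts as a hit. On the look of the saddle point: the blind forecast that the transition state would be central holds: the transition state is central.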